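`C[CH:1]=[N+:6]=[N-:2].C[C:3](Oc1ccccc1)=[CH2:5]`

How high is the barrier for this diazo compound and this alkene, and how far does the number differ from one level of theory to another?

Let us begin with the bonds C1-C3 and N2-C5, and find them in the reaction as drawn: `C[CH:1]=[N+:6]=[N-:2].C[C:3](Oc1ccccc1)=[CH2:5]>>C[C@@H:1]1[N:6]=[N:2][CH2:5][C@@:3]1(C)Oc1ccccc1`. C1-C3 forms, and N2-C5 forms. No bond breaks outright. C1-N6 drops to a single bond. C3-C5 drops to a single bond as well.

Now read the atoms off the drawing. In the diazo compound, C1 carries a methyl group and a hydrogen, N6 is the middle nitrogen and N2 is the end nitrogen. In the alkene, C3 carries a methyl group and a phenoxy group, and C5 is the methylene end of the double bond. In the product, C1, N6, N2, C5 and C3 make up a ring of five atoms.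

As drawn, from left to right, this step is a 1,3-dipolar cycloaddition of a diazo compound to an alkene.

At the saddle point the reacting atoms form a ring of five atoms. That saddle point and the minima on both sides were optimised at B3LYP-D3(BJ)/def2-SVP in the gas phase. The levels B3LYP/def2-SVP and ωB97X-D/6-311+G(d,p) are single points on those geometries.

Two questions are open. What does going to each of the other levels do to the barrier? And how high does the barrier stand at each level?

For the numbers that come now, energies are given in electronic energy at B3LYP-D3(BJ)/def2-SVP in the gas phase and a barrier is counted from the separated molecules, unless something else is named. Start with the dispersion term. At B3LYP-D3(BJ)/def2-SVP, in electronic energy, the D3(BJ) dispersion term lowers the barrier, counted from the separated molecules, by 8.0 kcal/mol. Now take the remaining name, ωB97X-D/6-311+G(d,p). In electronic energy in the gas phase, the change from B3LYP-D3(BJ)/def2-SVP to ωB97X-D/6-311+G(d,p)//B3LYP-D3(BJ)/def2-SVP raises the barrier, counted from the separated molecules, by 3.9 kcal/mol.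

And the barriers themselves? With the saddle point and the minima on both sides kept as optimised at B3LYP-D3(BJ)/def2-SVP, the barrier in electronic energy above the separated molecules in the gas phase comes to 15.4 kcal/mol at B3LYP-D3(BJ)/def2-SVP, 23.4 kcal/mol at B3LYP/def2-SVP and 19.3 kcal/mol at ωB97X-D/6-311+G(d,p).

What of the two ends of the path, product against reactants? Take the levels in the same order. The step as drawn has a reaction energy that comes to -29.6 kcal/mol in electronic energy between the separate, relaxed molecules of the two sides at B3LYP-D3(BJ)/def2-SVP in the gas phase. Next in that order stands a reaction energy that comes to -21.2 kcal/mol in electronic energy between the separate, relaxed molecules of the two sides at B3LYP/def2-SVP//B3LYP-D3(BJ)/def2-SVP in the gas phase. The third level brings a reaction energy that comes to -36.0 kcal/mol in electronic energy between the separate, relaxed molecules of the two sides at ωB97X-D/6-311+G(d,p)//B3LYP-D3(BJ)/def2-SVP in the gas phase.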